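At the reactant end of the path stand two molecules, drawn apart, with neither new bond yet in place: the nitrile ylide `CC[C:5]#[N+:6][C-:9](C)C` and the nitrile `CCC[C:3]#[N:1]`. In the ylide, C5 carries an ethyl group and a triple bond to N6; N6 bears the formal positive charge and a single bond to C9; C9 bears the formal negative charge and two methyl groups. In the nitrile, C3 carries a propyl group and a triple bond to the terminal N1. The structure drawn at the other end is `CCC[C:3]1=[N:1][C:9](C)(C)[N:6]=[C:5]1CC`, a five-membered ring. Its ring atoms run C3, N1, C9, N6, C5 and back to C3, with the propyl group on C3, the ethyl group on C5 and both methyl groups on C9. Two bonds form, C5-C3 and C9-N1; C3-N1 is drawn triple in the nitrile and double in the ring, and C5-N6 is drawn triple in the ylide and double in the ring. The step drawn here, read from left to right, is a 1,3-dipolar cycloaddition of a nitrile ylide to a cyano group.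

The drawings settle the connectivity alone; the heights and distances along the way belong to the calculation. Unless the sentence names something else, read every energy as electronic energy at B3LYP-D3(BJ)/def2-SVP in the gas phase and every barrier as measured from the complex of the two partners. The bond orders are of Wiberg's kind, in the IAO basis and the charges are IAO charges. The two bonds to follow are C5-C3, between the carbons bearing the ethyl and propyl groups, and C9-N1, between the carbon bearing the two methyl groups and the terminal nitrogen.

How far apart do C5 and C3, and C9 and N1, stand at the opening of the stretch in which the bonds change? 1% into the stretch of the path in which the bonds change, the electronic energy at B3LYP-D3(BJ)/def2-SVP in the gas phase stands at 7.0 kcal/mol above the complex of the two partners; C5-C3 is 2.66 Å long (bond order 0.07), C9-N1 is 2.73 Å long (0.04).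

Where on that stretch does the transition state lie? The transition state comes at 38% of the stretch of the path in which the bonds change. What do C5-C3 and C9-N1 measure at this point? 38% into the stretch of the path in which the bonds change, the electronic energy at B3LYP-D3(BJ)/def2-SVP in the gas phase stands at 10.7 kcal/mol above the complex of the two partners; C5-C3 is 2.25 Å long (bond order 0.27), C9-N1 is 2.43 Å long (0.16). How high is this saddle point? The calculation gives a barrier that comes to 10.7 kcal/mol above the complex of the two partners, in electronic energy at B3LYP-D3(BJ)/def2-SVP in the gas phase. Beside it stands a barrier that comes to 12.0 kcal/mol above the complex of the two partners, in electronic energy at ωB97M-V/def2-TZVP//B3LYP-D3(BJ)/def2-SVP in the gas phase. How far have the forming bonds come at the transition state? The two forming bonds have made 21% of their change in bond order at the transition state, on average: by that measure (under 40% early, over 60% late) it is early; where it lies on the way, in per cent of the stretch, is another measure. The path runs in one stage.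

What distances do C5-C3 and C9-N1 reach near the close of the stretch? 99% into the stretch of the path in which the bonds change, the electronic energy at B3LYP-D3(BJ)/def2-SVP in the gas phase stands at 36.9 kcal/mol below the complex of the two partners; C5-C3 is 1.58 Å long (bond order 0.97), C9-N1 is 1.58 Å long (0.92). The path goes on beyond the point at 99% of that stretch: the energy there is still 14.8 kcal/mol above the minimum at the product end of the path. The step as a whole has a -51.7 kcal/mol reaction energy between the minima at the two ends of the path, in electronic energy at B3LYP-D3(BJ)/def2-SVP in the gas phase.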